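What can be trusted before any calculation? The drawing comes first: `Br[c:1]1[cH:4][cH:3]o[cH:9]1.FC(F)(F)/[N:5]=[CH:6]/c1ccccc1>>FC(F)(F)[N:5]1[C@H:3]2O[C@H:9]([C:1](Br)=[CH:4]2)[C@@H:6]1c1ccccc1`. In the five-membered ring of `Br[c:1]1[cH:4][cH:3]o[cH:9]1`, C3 and C9 each carry the ring oxygen and a hydrogen, and the bromine stands on C1, next to C9. In `FC(F)(F)/[N:5]=[CH:6]/c1ccccc1`, N5 bears the trifluoromethyl group and C6 bears the phenyl group. Two bonds form, C9-C6 and C3-N5. C6-N5 drops to a single bond, C1-C4 rises to a double bond, and the ring oxygen ends up bridging C3 and C9. The step drawn here, read from left to right, is a hetero-Diels-Alder reaction of a diene with a heterodienophile.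

What does that cost? From the structures alone one would expect two opposing pulls. The forecaster reasoned that the ring should give up real aromatic stabilization. It thought that the trifluoromethyl group on N5 should strongly lower the acceptor orbital of the imine and make it a much better partner. The forecaster concluded that the barrier above the separated molecules should come from the balance of these two effects. The forecaster reasoned that the reaction energy would be set by the two new sigma bonds, partly offset by the lost stabilization and the bridged frame.

What has to be fixed before any height means anything? Here the level is ωB97M-V/def2-TZVP//B3LYP-D3(BJ)/def2-SVP in the gas phase, energies are told in electronic energy and a barrier is measured from the separated molecules, save where something else is named. The calculation arrives at a 23.1 kcal/mol barrier at ωB97M-V/def2-TZVP//B3LYP-D3(BJ)/def2-SVP in the gas phase, in electronic energy, above the separated molecules. The blind forecast of 22.0 kcal/mol for the barrier in electronic energy above the separated molecules at ωB97M-V/def2-TZVP//B3LYP-D3(BJ)/def2-SVP in the gas phase came out 1.1 kcal/mol too low, which counts as a hit.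

Yet are the separated molecules the one place to count from? The two partners also form a complex, the minimum at the reactant end of the path. That start carries a 29.7 kcal/mol barrier at ωB97M-V/def2-TZVP//B3LYP-D3(BJ)/def2-SVP in the gas phase, in electronic energy, above the complex of the two partners. How far apart do the two zeros lie? Counted from the complex of the two partners the barrier in electronic energy at B3LYP-D3(BJ)/def2-SVP in the gas phase is 8.9 kcal/mol higher than counted from the separated molecules. One caution: in a basis of this size each partner borrows the other's basis functions once the two are close, which lowers the complex and the transition state by a few kcal/mol against the separated molecules (basis-set superposition).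

A sceptic next asks how much of the height belongs to the method. Suppose the structures stay untouched and other levels are applied to them. Keeping the structures of the saddle point and of the minima on both sides as B3LYP-D3(BJ)/def2-SVP gave them, the barrier in electronic energy above the separated molecules in the gas phase is 20.9 kcal/mol at B3LYP-D3(BJ)/def2-SVP, 24.5 kcal/mol at M06-2X/def2-TZVP, 17.2 kcal/mol at PBE0-D3(BJ)/def2-SVP and 23.1 kcal/mol at ωB97M-V/def2-TZVP. Two shifts can be read against the level that supplied the structures. In electronic energy in the gas phase, the change from B3LYP-D3(BJ)/def2-SVP to M06-2X/def2-TZVP//B3LYP-D3(BJ)/def2-SVP raises the barrier, counted from the separated molecules, by 3.6 kcal/mol. On the other side, in electronic energy in the gas phase, the change from B3LYP-D3(BJ)/def2-SVP to PBE0-D3(BJ)/def2-SVP//B3LYP-D3(BJ)/def2-SVP lowers the barrier, counted from the separated molecules, by 3.7 kcal/mol.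

Does a continuum around the molecules move the barrier? At B3LYP-D3(BJ)/def2-SVP, in electronic energy, a conductor-like polarizable continuum model of acetonitrile in place of the gas phase moves the barrier, counted from the separated molecules, by 0.4 kcal/mol: the two values count as about the same. At B3LYP-D3(BJ)/def2-SVP, in electronic energy, the SMD (solvation model based on density) continuum model of acetonitrile in place of the gas phase moves the barrier, counted from the separated molecules, by 0.9 kcal/mol: the two values count as about the same. Turning to the other solvent, at B3LYP-D3(BJ)/def2-SVP, in electronic energy, a conductor-like polarizable continuum model of toluene in place of the gas phase moves the barrier, counted from the separated molecules, by 0.2 kcal/mol: the two values count as about the same, and at B3LYP-D3(BJ)/def2-SVP, in electronic energy, the SMD (solvation model based on density) continuum model of toluene in place of the gas phase moves the barrier, counted from the separated molecules, by 0.1 kcal/mol: the two values count as about the same.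

Where, finally, does the step lead? The step ends with a reaction energy of 0.4 kcal/mol at ωB97M-V/def2-TZVP//B3LYP-D3(BJ)/def2-SVP in the gas phase, in electronic energy, between the minima at the two ends of the path. The structures' own level gives a reaction energy of 6.5 kcal/mol at B3LYP-D3(BJ)/def2-SVP in the gas phase, in electronic energy, between the minima at the two ends of the path. The separated molecules show a reaction energy of -6.2 kcal/mol at ωB97M-V/def2-TZVP//B3LYP-D3(BJ)/def2-SVP in the gas phase, in electronic energy, between the separate, relaxed molecules of the two sides. The blind forecast of -6.0 kcal/mol for the reaction energy in electronic energy between the separate, relaxed molecules of the two sides at ωB97M-V/def2-TZVP//B3LYP-D3(BJ)/def2-SVP in the gas phase came out 0.2 kcal/mol too high, which counts as a hit.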